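`CC(=O)O[C:6]([CH:4]=[CH2:3])=[CH2:7].C[C:2](C)=[CH:1][N+](=O)[O-]`

An acetoxy group sits on C6, next to the methylene end C7 of the diene chain, and the other methylene end is C3. In the second molecule a nitro group sits on C1, and two methyl groups sit on the neighbouring carbon C2. The reaction as drawn is `CC(=O)O[C:6]([CH:4]=[CH2:3])=[CH2:7].C[C:2](C)=[CH:1][N+](=O)[O-]>>CC(=O)O[C:6]1=[CH:4][CH2:3][C:2](C)(C)[C@@H:1]([N+](=O)[O-])[CH2:7]1`. The step drawn here, read from left to right, is a Diels-Alder reaction. Partner A is `[CH2:3]=[CH:4][C:6](=[CH2:7])OC(C)=O`, which bears C3, C4, C6 and C7, and partner B is `C[C:2](C)=[CH:1][N+](=O)[O-]`, which bears C1 and C2.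

Two bonds form, C3-C2 and C7-C1. In the drawn product C4-C6 has risen to a double bond, while C3-C4, C6-C7 and C2-C1 have each dropped to a single bond. The product holds a six-membered ring.

The forecaster reasoned that the oxygen on C6 should make C7 the most nucleophilic carbon. It reasoned that the nitro group should make partner B electron-poor. The forecaster argued that the approach of C3 to the fully substituted C2 would be costly. It concluded that C7-C1 would be further along, at about a normal forming-bond distance, and that C3-C2 would stay considerably longer. The forecaster expected the barrier to suffer from the substituted end of partner B and from the entropy lost when two molecules join.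

The saddle point on the exo path has a single imaginary frequency of 482i cm-1, and the path has a single stage. Its reacting atoms form a ring of six atoms. The optimised structure has 2.19 Å for C3-C2 and 2.32 Å for C7-C1 at the transition state. For C3-C2, the forecast of 2.65 Å for C3-C2 is 0.46 Å longer than the calculated value. The forecast of 2.10 Å for C7-C1 is 0.22 Å shorter than the calculated value. The path ends with C3-C2 at 1.54 Å at the product end of the path and C7-C1 at 1.53 Å.

How far have the bonds changed at the saddle point? Here charges are IAO charges and bond orders are Wiberg bond orders in the IAO basis, at B3LYP-D3(BJ)/def2-SVP. The new bonds appear as C3-C2 with a bond order of 0.37 at the transition state and C7-C1 with a bond order of 0.32. The bonds drawn double in the reactants stand at C3-C4 with a bond order of 1.50, C6-C7 with a bond order of 1.51 and C2-C1 with a bond order of 1.40. The link between them appears as C4-C6 with a bond order of 1.33. C3-C2 has made 38% of its change in bond order, and C7-C1 has made 32% of its change in bond order. On average the two forming bonds stand at 35% of their change in bond order. The blind forecast that C7-C1 would be further along than C3-C2 at the transition state has the numbers leaning against it: they put C3-C2 ahead, though not by enough on every measure for a firm call. This is an early transition state.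

How high is the climb to this point? Unless something else is named, barriers are counted from the separated molecules and given in free energy (harmonic, 1 atm), in the gas phase, at ωB97M-V/def2-TZVP//B3LYP-D3(BJ)/def2-SVP. The climb comes out as a barrier of 34.9 kcal/mol above the separated molecules, in free energy (harmonic, 1 atm) at ωB97M-V/def2-TZVP//B3LYP-D3(BJ)/def2-SVP in the gas phase. The blind forecast of 30.0 kcal/mol for the barrier in free energy (harmonic, 1 atm) above the separated molecules at ωB97M-V/def2-TZVP//B3LYP-D3(BJ)/def2-SVP in the gas phase lies 4.9 kcal/mol under the calculated value.

What does it cost to bend the two partners into shape? The 20.4 kcal/mol of electronic energy to distort partner A, the 15.2 kcal/mol of electronic energy to distort partner B and the electronic interaction energy of -23.5 kcal/mol between them add up to the barrier of 12.1 kcal/mol in electronic energy above the separated molecules at B3LYP-D3(BJ)/def2-SVP in the gas phase. Which pair of orbitals lies closer in energy? The gap from the HOMO of partner A to the LUMO of partner B at B3LYP-D3(BJ)/def2-SVP, 4.3 eV, is smaller than the gap from the HOMO of partner B to the LUMO of partner A at B3LYP-D3(BJ)/def2-SVP, 6.6 eV. For the whole step, the calculation gives a -29.7 kcal/mol reaction energy between the separate, relaxed molecules of the two sides, in free energy (harmonic, 1 atm) at ωB97M-V/def2-TZVP//B3LYP-D3(BJ)/def2-SVP in the gas phase.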